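In `[CH3:6][OH:8].c1coc([C:4](C2CC2)=[O:5])c1>>[CH2:6]=[O:8].c1coc([C@H:4](C2CC2)[OH:5])c1`, which of the bonds H6-C4, H8-O5, H6-C6 and O8-H8 have to be made, and which have to be broken?

As drawn, from left to right, this step is an uncatalysed transfer of two hydrogens from an alcohol to a carbonyl group.

H6-C4 and H8-O5 form. H6-C6 and O8-H8 break.

What does the alcohol bring to this step? The alcohol `[CH3:6][OH:8]` has a single carbon, C6, and a single oxygen, O8, joined by C6-O8. C6 carries H6 and two further hydrogens. O8 carries H8. The two hydrogens to be transferred therefore stand on neighbouring atoms of one molecule.

What does the other partner bring? The ketone `[O:5]=[C:4](c1ccco1)C1CC1` has its carbonyl group at C4 and O5. O5 is bonded to C4 alone. C4 has three neighbours and bears no hydrogen: O5, a carbon of a five-membered furan ring, and a carbon of a three-membered cyclopropane ring. The furan ring is joined to C4 through the ring carbon next to the ring oxygen. Neither ring holds a bond that changes as drawn.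

Where does each hydrogen end up? H6 is bonded to C6 on the left and to C4 on the right, so this hydrogen is exchanged between two carbons. H8 is bonded to O8 on the left and to O5 on the right, so this one is exchanged between two oxygens.

What becomes of the two carbon-oxygen bonds? C6-O8 rises to a double bond. C4-O5 drops to a single bond.

What stands on the right? Formaldehyde `[CH2:6]=[O:8]` is one product. The other is the secondary alcohol `[OH:5][C@H:4](c1ccco1)C1CC1`, whose C4 is a stereocentre drawn as one enantiomer, bearing the former H6, the new hydroxyl group of O5 and the two rings.

Both barriers count from the separated molecules, at B3LYP-D3(BJ)/def2-SVP, with geometries and harmonic frequencies of that level, as ideal gases at 298.15 K and 1 atm each; in this class two molecules meet at the saddle point. From electronic to Gibbs free energy a barrier adds three changes: zero-point energy, thermal enthalpy, and entropy times minus the temperature. In electronic energy 26.4 kcal/mol, in free energy 35.7 kcal/mol: this reaction's correction comes to +9.3 kcal/mol. The entropy term alone comes to +13.0 kcal/mol: at the saddle point two molecules move as one unit, and free motion has turned into vibration. 91 reactions of the class are counted: their median correction is +9.7 kcal/mol, and four of five run from +8.9 kcal/mol to +10.4 kcal/mol; here it lies inside that range. A margin of 0.8 kcal/mol around the electronic barrier plus 9.7 kcal/mol took in at least four in five of these reactions: keep it for a further reaction. Here: 26.4 kcal/mol plus 9.7 kcal/mol makes 36.1 kcal/mol, against 35.7 kcal/mol computed: 0.4 kcal/mol apart, inside the margin. With the geometries unchanged, a better level, ωB97M-V/def2-TZVP, gives this step an electronic barrier of 35.0 kcal/mol.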